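Two molecules stand on the left of this step and one on the right: `COC(=O)[N-:3][N+:1](C)=[CH2:5].C[CH:7]=[CH2:6]>>COC(=O)[N:3]1[N:1](C)[CH2:5][CH2:6][C@H:7]1C`.

As drawn, from left to right, this step is a 1,3-dipolar cycloaddition of an azomethine imine to an alkene.

Which groups sit at the reacting atoms of the azomethine imine? N3 carries a negative formal charge and bears a methoxycarbonyl group, an ester group on nitrogen. N1, next to it, carries a positive formal charge and a methyl group, and is double-bonded to C5, a methylene end.

And on the alkene? It is propene: C6 is its methylene end, C7 is the carbon that bears a methyl group, and the two share a double bond.

Which bonds are new on the product side? Two bonds form: C5-C6 joins the two methylene ends, and N3-C7 joins the negatively charged nitrogen to the methyl-bearing carbon of the alkene.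

Which bonds are gone? No bond breaks outright. C5-N1 drops to a single bond, and C6-C7 drops to a single bond. Both formal charges are gone from the drawing.

What stands on the right? One neutral molecule, a five-membered ring of two nitrogens and three carbons. C7, bonded to N3 in this ring, is drawn as a stereocentre.

The geometries, the harmonic frequencies and the energies all come from one level, B3LYP-D3(BJ)/def2-SVP in the gas phase; the two reaction energies told here are taken between the separate, relaxed molecules of the two sides, as the product side's energy less the reactant side's; throughout this class two molecules become one; free energies are for ideal gases at 298.15 K, each species at 1 atm. The electronic reaction energy of this step, -50.8 kcal/mol, becomes -32.0 kcal/mol in free energy: the correction amounts to +18.8 kcal/mol. +15.0 kcal/mol is the entropy term by itself: two freely moving molecules have become one, which trades translation and rotation for vibration; beside the entropy term stands +3.8 kcal/mol of zero-point energy and thermal enthalpy. For the 22,021 computed steps of whatever class in which two molecules become one, the largest with 28 non-hydrogen atoms, the median of the corrections is +18.1 kcal/mol and four in five fall between +16.1 kcal/mol and +19.7 kcal/mol; without a class to go by, the estimate is the electronic reaction energy plus 18.1 kcal/mol, give or take 2.0 kcal/mol. The margin is too narrow for some kinds of joining, though, whose correction is only about 15 kcal/mol. The 238 steps counted for this class have their median correction at +18.7 kcal/mol, and four in five of the corrections lie between +17.7 kcal/mol and +19.7 kcal/mol; the step told here stands inside that range. The reaction energy in free energy of a further step of this class is estimated by its electronic reaction energy plus 18.7 kcal/mol, the margin being 1.0 kcal/mol (how far that range reaches from its median); both margins are on the correction between the two kinds of energy, neither on the level's own error. For this step the coarser estimate is -32.7 kcal/mol, the computed value -32.0 kcal/mol: 0.7 kcal/mol away, inside the coarser rule's margin of 2.0 kcal/mol. With the class known, -50.8 kcal/mol plus 18.7 kcal/mol comes to -32.1 kcal/mol, which leaves 0.1 kcal/mol to the computed -32.0 kcal/mol, inside the class's margin of 1.0 kcal/mol; on this step the class's rule is the closer of the two.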